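`Clc1ccc2c(c1)[C:3](=[O:7])CCS2.[MnH:4]<-1<-2(<-[P:5](CC[NH:6]1CC[P:2]2(c1ccccc1)c1ccccc1)(c1ccccc1)c1ccccc1)(<-[C-]#[O+])<-[C-]#[O+]`

On both sides of this step Mn4 stays bonded to P2, N6 and P5, and the ketone keeps its chlorinated benzene ring and its sulfur ring. The step pairs a manganese hydride complex with a chlorothiochromanone: `Clc1ccc2c(c1)[C:3](=[O:7])CCS2.[MnH:4]<-1<-2(<-[P:5](CC[NH:6]1CC[P:2]2(c1ccccc1)c1ccccc1)(c1ccccc1)c1ccccc1)(<-[C-]#[O+])<-[C-]#[O+]>>[Mn+:4]<-1<-2(<-[C-]#[O+])(<-[P:5](c3ccccc3)(CC[NH:6]1CC[P:2]2(c1ccccc1)c1ccccc1)c1ccccc1)<-[C-]#[O+].Clc1ccc2c(c1)[C@H:3]([O-:7])CCS2`. Arrows in the drawing mark ligands that give both electrons of the bond. In kind, the step is a hydride transfer from manganese to a carbonyl carbon, which gives an ion pair. As drawn, C3-H4 forms while Mn4-H4 breaks. Behind both energies and geometries stands OrbMol v2, which is a neural network potential. At the start Mn4 bears two carbon monoxide ligands and an amine pincer with two diphenylphosphino arms. At the start the two molecules lie together as a single complex. The step ends at an ion pair, in which O7 is held by H6 on N6. It is not drawn, but at the end H4 is still held by Mn4 as well. This is a single step of the cycle, from a complex treated as formed. All three points were computed as singlets.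

The forecaster had the drawing, the kind of step, the method and a note on the starting form, and no number. The forecaster judged the hydride H4 moderately nucleophilic, the carbon monoxide ligands withdrawing electron density while the amine and the phosphine arms donated it. It reasoned that the ring lowered the electrophilicity of C3 a little, and that the chlorine, by induction, and the ring sulfur helped stabilise the alkoxide developing on O7. It took charge separation in the gas phase as the main cost, with nothing around the cation and the alkoxide to stabilise them. It expected H6 to offset much of this through a strong hydrogen bond to O7, and it reasoned that the cationic metal, with its open site, attracted the alkoxide strongly, leaving the step moderately uphill. It judged that the first minimum probably already held the ketone on H6, which left no large association penalty in the barrier. Because the step went uphill, it expected a somewhat late transition state resembling the ion pair, with the bond from Mn4 to H4 stretched and H4 still well short of its final distance to C3.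

The distances of the moving hydrogen come first. At the saddle point C3-H4 is 1.59 Å, and Mn4-H4 stands at 1.74 Å at the saddle. The guess for C3-H4 at the transition state, 1.50 Å, came out 0.09 Å too short. On Mn4-H4 at the transition state the forecaster said 1.85 Å, which is 0.11 Å too long. The contacts around O7 come next. O7···H6 is 1.79 Å at the saddle, and N6-H6 is 1.03 Å at the transition state. O7-C3 comes to 1.26 Å at the transition state. The pincer donors complete the picture. Mn4-N6 is 2.14 Å at the saddle point, and at the saddle point Mn4-P2 comes to 2.26 Å. Mn4-P5 is 2.27 Å at the saddle. No bond lengths are given for the start and the end, as too few were checked.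

OrbMol v2 aims to copy ωB97M-V/def2-TZVPD; a small network taught at this level on similar steps corrected its electronic energies. Zero-point energy is not part of the electronic energies, and a hydrogen moves in this step. Counting starts at the starting minimum, with gas-phase electronic energy. The path from the first minimum to the transition state has an activation barrier of 11.6 kcal/mol. The barrier is counted from a single conformer and arrangement of the partners, and a lower one may exist. The second minimum sits 8.0 kcal/mol above the first. On the barrier the forecaster offered 14.0 kcal/mol, which is 2.4 kcal/mol too high. For end minus start the guess, 8.0 kcal/mol, equals what was computed.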